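`Clc1ccccc1[N:4]=[N+:2]=[N-:3].C[C:6]1=[CH:1]C1`

Two new bonds have to be made in this step, and both run from the azide to the ring alkene: N4-C1 forms and N3-C6 forms. In the same step, two drawn double bonds are given up: N4-N2 drops to a single bond, and C1-C6 drops to a single bond. The whole change is written `Clc1ccccc1[N:4]=[N+:2]=[N-:3].C[C:6]1=[CH:1]C1>>C[C@@:6]12C[C@@H:1]1[N:4](c1ccccc1Cl)[N:2]=[N:3]2`.

The azide, `Clc1ccccc1[N:4]=[N+:2]=[N-:3]`, is a chain of three nitrogen atoms on a benzene ring. N4 is the nitrogen bonded to that ring, N2 is the central atom with a formal positive charge, and N3 is the terminal atom with a formal negative charge. The benzene ring bears a chlorine atom on the carbon next to the one that holds N4.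

The second reactant, `CC1=CC1`, is a cyclopropene, a three-membered carbon ring holding one double bond. Its labelled form is `C[C:6]1=[CH:1]C1`. The double bond joins C6 and C1. C6 carries a methyl group, C1 carries one hydrogen, and the third ring carbon is a methylene group bonded to both.

The product is drawn as `C[C@@:6]12C[C@@H:1]1[N:4](c1ccccc1Cl)[N:2]=[N:3]2`. It is a bicycle in which a five-membered ring, holding three nitrogen atoms in a row, shares one carbon-carbon bond with a three-membered ring. Around the new nitrogen-containing ring the atoms run N4, N2, N3, C6, C1, and a double bond joins N2 and N3. The chlorinated benzene ring stays on N4, beside C1, which keeps its hydrogen. The methyl group stays on C6, beside N3. The methylene carbon remains the third carbon of the cyclopropane ring, bonded to C1 and C6.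

As drawn, this reaction is a 1,3-dipolar cycloaddition of an azide to an alkene; a card of that class is counted over 52 such reactions that we have computed ourselves, each with a path that joins its two ends; all of them pair an azide with a cyclopropene. The level is ωB97M-V/def2-TZVP//B3LYP-D3(BJ)/def2-SVP in the gas phase, the energies are electronic, and a barrier counts from the separated molecules. The card's median barrier is 14.8 kcal/mol, and eight of ten of its barriers lie between 13.7 kcal/mol and 15.8 kcal/mol. The card's test on itself: each member is left out in turn and given the median of the others; the mean absolute error is 0.9 kcal/mol, and 90% of the estimates lie within two kcal/mol. For this reaction the estimate, the median of the other members, is 14.8 kcal/mol. Calculated, the barrier is 14.0 kcal/mol. That lies inside the span of the card's middle eight tenths. The estimate is 0.8 kcal/mol too high; this miss is about as large as the card's mean error, 0.9 kcal/mol. At the saddle point, for N4-C1 the card's middle eight tenths run from 2.21 Å to 2.31 Å, the card's estimate is 2.25 Å, the calculated length 2.24 Å; for N3-C6 the card's middle eight tenths run from 2.19 Å to 2.26 Å, the card's estimate is 2.23 Å, the calculated length 2.21 Å. The saddle point is early, judged by how far the bond changes have come.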